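Let us start with the ring of atoms in which the bonds change, and you find it by reading the reaction as drawn: `FC(F)(F)c1ccc([N:7]=[N+:8]=[N-:4])cc1.O=C(C(F)(F)F)[CH:6]=[CH2:5]>>O=C(C(F)(F)F)[C@H:6]1[N:4]=[N:8][N:7](c2ccc(C(F)(F)F)cc2)[CH2:5]1`. What stands in that ring? At the transition state the reacting atoms form a ring of five: N7, N8 and N4 of the azide chain, and C5 and C6 of the alkene. Take the two partners one at a time. The aryl azide `[N-:4]=[N+:8]=[N:7]c1ccc(C(F)(F)F)cc1` has N7 on an aryl ring, and that ring bears a trifluoromethyl group para to N7. N8 stands in the middle of the chain, and N4 stands at its end. The vinyl ketone `[CH2:5]=[CH:6]C(=O)C(F)(F)F` has C5 as its methylene end. C6 carries the carbonyl group, and the carbonyl carbon bears the second trifluoromethyl group.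

Which end of the azide meets which end of the alkene? Read the labels in the product. Follow the triazoline ring of `O=C([C@@H:6]1[CH2:5][N:7](c2ccc(C(F)(F)F)cc2)[N:8]=[N:4]1)C(F)(F)F` around: C6, N4, N8, N7, C5 and back to C6. You see that N7, the nitrogen with the aryl group, is bonded to the methylene carbon C5, and that the end nitrogen N4 is bonded to C6, the carbon with the carbonyl group.

How many bonds must form? Two: N7-C5 and N4-C6. No bond breaks in the drawing, as every atom keeps the neighbours it has in the reactants. C5-C6 drops to a single bond, and N7-N8 drops to a single bond. N4-N8 is drawn double on both sides. The aryl ring, the carbonyl group and the two trifluoromethyl groups hold no bond that changes. At the saddle point between the two sides, the carbonyl group is s-trans to the reacting C5-C6 double bond.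

What does it cost to reach that saddle point?

No structure was relaxed in a solvent: each number there rests on single points at the gas-phase geometries and is set against the gas phase; energies are electronic, at B3LYP-D3(BJ)/def2-SVP, the barrier counted from the complex of the two partners; 0.5 kcal/mol or less counts as about the same. The calculation gives this step a barrier of 15.5 kcal/mol in the gas phase. With the conductor-like model, acetonitrile lowers the barrier by 0.6 kcal/mol; toluene lowers it by 0.2 kcal/mol: the second counts as about the same as in the gas phase. With SMD, acetonitrile lowers the barrier by 1.2 kcal/mol; toluene lowers it by 0.7 kcal/mol. Between the conductor-like model and SMD the barrier differs most for acetonitrile: by 0.6 kcal/mol, SMD's being the lower. Charges are IAO charges. The labelled atoms are the three azide nitrogens N7, N8 and N4 and the two alkene carbons C5 and C6, and at them N7-C5 and N4-C6 form while N7-N8 and C5-C6 each drop to a single bond. The labelled atoms bear 0.26 e less charge, whatever its sign, at the transition state than at the reactant end of the path. Take 100 steps computed alike whose labelled atoms bear over 0.10 e less charge, signs aside, at the transition state: acetonitrile in the conductor-like model lowers the barrier in 31 of them, leaves it about the same in 36 and raises it in 33; this step is among the 31 with the lower barrier; in SMD acetonitrile lowers this step's barrier.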